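`C[C:1]#[N+:9][O-:8].CC(=O)[C:4]1=[CH:5]C(=O)C=CC1=O`

The ring in which the bonds change has five atoms at the saddle point: C1, N9, O8, C5 and C4. They come from two molecules, and the step as drawn is `C[C:1]#[N+:9][O-:8].CC(=O)[C:4]1=[CH:5]C(=O)C=CC1=O>>CC(=O)[C@:4]12C(=O)C=CC(=O)[C@H:5]1[O:8][N:9]=[C:1]2C`.

As drawn, from left to right, this step is a 1,3-dipolar cycloaddition of a nitrile oxide to an alkene.

What does the nitrile oxide bring? Its three reacting atoms stand in a chain. C1 carries a methyl group and a triple bond to N9, and N9 is joined to O8. The formal charges are drawn as plus on N9 and minus on O8.

What does the alkene bring? The second molecule is a benzoquinone, a six-membered carbon ring with two ring carbonyl groups and two carbon-carbon double bonds. One of these double bonds is C4-C5. C4 carries an acetyl group and is bonded to one ring carbonyl carbon. C5 carries a hydrogen and is bonded to the other ring carbonyl carbon. The remaining ring double bond joins two unlabelled carbons and takes no part in the step.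

Which atom meets which? The carbon of the nitrile oxide meets the ring carbon with the acetyl group: C1-C4 forms. The oxygen meets the ring carbon with the hydrogen: O8-C5 forms. Two bonds form, and none breaks as drawn.

What becomes of the multiple bonds? C1-N9 drops from a triple to a double bond. C4-C5 drops to a single bond.

What is new in the product? The molecule `CC(=O)[C@:4]12C(=O)C=CC(=O)[C@H:5]1[O:8][N:9]=[C:1]2C` holds a new five-membered ring of C1, N9, O8, C5 and C4, fused to the six-membered ring through C4 and C5. C4 now bears C1 beside its acetyl group and has no hydrogen. C5 now bears O8 beside its hydrogen. Both are drawn with a defined configuration, and the product carries no formal charges.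

Both barriers count from the separated molecules, at B3LYP-D3(BJ)/def2-SVP, with geometries and harmonic frequencies of that level, as ideal gases at 298.15 K and 1 atm each; in this class two molecules meet at the saddle point. Added here are the changes in zero-point energy and thermal enthalpy and the entropy term, which is minus the temperature times the change in entropy. The barrier goes from 2.0 kcal/mol in electronic energy to 15.8 kcal/mol in free energy: by +13.8 kcal/mol. The entropy term alone comes to +13.6 kcal/mol: at the saddle point two molecules move as one unit, and free motion has turned into vibration. 1,460 reactions counted for the class: a median correction of +13.2 kcal/mol, four in five between +11.6 kcal/mol and +14.5 kcal/mol; here it lies inside that range. What to try on a further reaction of the class: add 13.2 kcal/mol, allow a margin of 1.6 kcal/mol; at least four cases in five stayed inside that. For this reaction the sum is 15.2 kcal/mol, the computed barrier 15.8 kcal/mol: a gap of 0.6 kcal/mol, inside the margin.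

How often such an estimate holds was counted on some computed cases of the class; for further cases it may hold less often.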